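Let us begin with the bookkeeping of bonds in `C=C[C:6]([C:3](=O)[CH2:7][OH:2])=[CH2:8]>>[O:2]=[CH2:7].C=C[C:6](=[C:3]=O)[CH3:8]`. One new bond is needed: C8-H2 forms. Two are given up: O2-H2 breaks and C7-C3 breaks. Around them the drawn structures shift their multiple bonds. C7-O2 rises to a double bond, C3-C6 rises to a double bond, and C6-C8 drops to a single bond.

What does that do to the molecule? You start from `C=C[C:6](=[CH2:8])[C:3](=O)[CH2:7][OH:2]`, a ketone whose carbonyl carbon C3 carries a hydroxymethyl group on one side and a branched diene on the other. The hydroxyl hydrogen H2 travels to the methylene end C8, the carbon C7 leaves with its oxygen as `[CH2:7]=[O:2]`, and what remains is `C=C[C:6]([CH3:8])=[C:3]=O`, where C8 has become a methyl group. Follow the atoms round: H2, O2, C7, C3, C6, C8, and back to H2. At the saddle point the reacting atoms form a ring of six atoms.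

The saddle point and the minima on both sides of it were optimised at B3LYP-D3(BJ)/def2-SVP, and each further level is a single point on those structures. That leaves you with open questions. How high is the barrier at the level of the geometries? What does each of the further levels make of it? What is the share of the dispersion term?

Before any energy, the convention: energies are given in electronic energy at B3LYP-D3(BJ)/def2-SVP in the gas phase, unless something else is named, and a barrier is counted from the minimum at the reactant end of the path.

Now take the barriers, one level after another. In the calculation, the barrier in electronic energy above the minimum at the reactant end of the path in the gas phase, always with the saddle point and the minima on both sides as optimised at B3LYP-D3(BJ)/def2-SVP, comes to 44.5 kcal/mol at B3LYP-D3(BJ)/def2-SVP, 45.1 kcal/mol at B3LYP/def2-SVP and 51.4 kcal/mol at M06-2X/def2-TZVP.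

And the reaction energies? For the level of the geometries you get a 15.4 kcal/mol reaction energy in electronic energy between the minima at the two ends of the path at B3LYP-D3(BJ)/def2-SVP in the gas phase. With the dispersion term left out, the result is a 14.9 kcal/mol reaction energy in electronic energy between the minima at the two ends of the path at B3LYP/def2-SVP//B3LYP-D3(BJ)/def2-SVP in the gas phase. The third level yields a 16.4 kcal/mol reaction energy in electronic energy between the minima at the two ends of the path at M06-2X/def2-TZVP//B3LYP-D3(BJ)/def2-SVP in the gas phase.

Now the shifts, in the same order of levels. For the dispersion term, at B3LYP-D3(BJ)/def2-SVP, in electronic energy, the D3(BJ) dispersion term moves the barrier, counted from the minimum at the reactant end of the path, by 0.6 kcal/mol, which counts as about the same. For the third level, in electronic energy in the gas phase, the change from B3LYP-D3(BJ)/def2-SVP to M06-2X/def2-TZVP//B3LYP-D3(BJ)/def2-SVP raises the barrier, counted from the minimum at the reactant end of the path, by 7.0 kcal/mol.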